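Groups on the reacting atoms in `COC(=O)[N-:3][N+:6](C)=[CH2:1].CO[C:5]#[CH:2]>>COC(=O)[N:3]1[N:6](C)[CH2:1][CH:2]=[C:5]1OC`: a methoxycarbonyl group on N3, a methyl group on N6, a methoxy group on C5, two hydrogens on C1 and one on C2. The step drawn here, read from left to right, is a 1,3-dipolar cycloaddition of an azomethine imine to an alkyne.

Left side, two molecules. The azomethine imine `[CH2:1]=[N+:6](C)[N-:3]C(=O)OC` has an open chain of three atoms, C1, N6 and N3, with C1 doubly bonded to N6 and N6 singly bonded to N3; N6 carries the formal positive charge and N3 the formal negative one. The alkyne `[CH:2]#[C:5]OC` has its triple bond between C2 and C5, with C2 as the terminal carbon. Right side, one molecule: `COC(=O)[N:3]1[C:5](OC)=[CH:2][CH2:1][N:6]1C`, with no formal charges and a five-membered ring made of N3, N6, C1, C2 and C5. Two bonds form: C1-C2 joins the methylene end of the azomethine imine to the terminal alkyne carbon, and N3-C5 joins the negatively charged nitrogen to the carbon with the methoxy group. No bond breaks as drawn. C1-N6 drops to a single bond. C2-C5 is a double bond in the product, the one double bond in the ring. C5 ends with N3, the methoxy oxygen and C2 as its neighbours.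

The geometries come from B3LYP-D3(BJ)/def2-SVP and stay the same at both levels; the comparison is of electronic energies in the gas phase; each reaction energy is taken between the separate, relaxed molecules of the two sides. For this step the calculation gives a reaction energy of -63.3 kcal/mol at B3LYP/def2-SVP and of -69.9 kcal/mol at B3LYP-D3(BJ)/def2-SVP, a shift of -6.6 kcal/mol. In this class, with 448 steps counted, the shift has its median at -8.1 kcal/mol; -9.6 kcal/mol to -6.9 kcal/mol holds eight of ten; this step, one of those counted, lies over that span. For a further step of this class, its reaction energy at B3LYP/def2-SVP less 8.1 kcal/mol stands for the one at B3LYP-D3(BJ)/def2-SVP, allowing 1.5 kcal/mol, as far as that span reaches from the median; what the margin covers is the shift's spread among the counted steps, not the error of either level. On this step: -63.3 kcal/mol less 8.1 kcal/mol gives -71.4 kcal/mol; at B3LYP-D3(BJ)/def2-SVP the calculation gives -69.9 kcal/mol; the difference, 1.5 kcal/mol, is inside the margin; without the median shift the two values lie 6.6 kcal/mol apart; since the margin is the span's longer side, a step beyond the end nearer the median can still lie inside it.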